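`C/[N:4]=[N+:2](\C)[N-:3]c1ccc(F)cc1.C[C:6]#[CH:5]`

Five atoms, N3, N2, N4, C6 and C5, form the ring of the reacting atoms at the saddle point of this step: `C/[N:4]=[N+:2](\C)[N-:3]c1ccc(F)cc1.C[C:6]#[CH:5]>>C[N:4]1[N:2](C)[N:3](c2ccc(F)cc2)[CH:5]=[C:6]1C`

What do the drawn structures say about these atoms? In `C/[N:4]=[N+:2](\C)[N-:3]c1ccc(F)cc1` the chain of N4, N2 and N3 carries a methyl group on N4, a second methyl group on N2 and a fluorophenyl group on N3. N2 bears the positive formal charge and N3 the negative one. In `[CH:5]#[C:6]C` C6 carries a methyl group and C5 a hydrogen. The product `C[C:6]1=[CH:5][N:3](c2ccc(F)cc2)[N:2](C)[N:4]1C` has a five-membered ring of N2, N3, C5, C6 and N4.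

Which bonds change? Two bonds form: N4-C6 and N3-C5. N4-N2 drops to a single bond. C6-C5 is a triple bond in the alkyne and a double bond in the product.

As drawn, from left to right, this step is a 1,3-dipolar cycloaddition of an azimine to an alkyne.

Where does the geometry come from? The saddle point and the minima on both sides were optimised at B3LYP-D3(BJ)/def2-SVP, and every other level in this text is a single point on those geometries. Two questions stay open: what does each of the other levels do to the barrier, and what size has the barrier at each one?

Unless something else is named, an energy here is an electronic energy at B3LYP-D3(BJ)/def2-SVP in the gas phase, and a barrier is counted from the separated molecules. The first single point changes the basis set alone. In the calculation, in electronic energy in the gas phase, the change from B3LYP-D3(BJ)/def2-SVP to B3LYP-D3(BJ)/def2-TZVP//B3LYP-D3(BJ)/def2-SVP raises the barrier, counted from the separated molecules, by 3.9 kcal/mol. The second single point changes functional and basis set at once. There, in electronic energy in the gas phase, the change from B3LYP-D3(BJ)/def2-SVP to M06-2X/6-31G(d)//B3LYP-D3(BJ)/def2-SVP moves the barrier, counted from the separated molecules, by 0.5 kcal/mol, which counts as about the same. The third has the basis set of the first single point and another functional. For that one, in electronic energy in the gas phase, the change from B3LYP-D3(BJ)/def2-SVP to PBE0-D3(BJ)/def2-TZVP//B3LYP-D3(BJ)/def2-SVP raises the barrier, counted from the separated molecules, by 2.1 kcal/mol.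

What size has the barrier, then, at each of the four levels? Here the computed values settle it: the barrier in electronic energy above the separated molecules in the gas phase, always with the saddle point and the minima on both sides as optimised at B3LYP-D3(BJ)/def2-SVP, comes to 15.1 kcal/mol at B3LYP-D3(BJ)/def2-SVP, 19.0 kcal/mol at B3LYP-D3(BJ)/def2-TZVP, 15.6 kcal/mol at M06-2X/6-31G(d) and 17.2 kcal/mol at PBE0-D3(BJ)/def2-TZVP.

What energy lies between the two sides of the drawn step? The calculation arrives at a reaction energy of -54.3 kcal/mol in electronic energy between the separate, relaxed molecules of the two sides at B3LYP-D3(BJ)/def2-SVP in the gas phase. Next comes a reaction energy of -46.4 kcal/mol in electronic energy between the separate, relaxed molecules of the two sides at B3LYP-D3(BJ)/def2-TZVP//B3LYP-D3(BJ)/def2-SVP in the gas phase. Then comes a reaction energy of -58.7 kcal/mol in electronic energy between the separate, relaxed molecules of the two sides at M06-2X/6-31G(d)//B3LYP-D3(BJ)/def2-SVP in the gas phase. The last single point gives a reaction energy of -55.9 kcal/mol in electronic energy between the separate, relaxed molecules of the two sides at PBE0-D3(BJ)/def2-TZVP//B3LYP-D3(BJ)/def2-SVP in the gas phase.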